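Read as drawn, `[H]/[N:9]=[C:8](\C)[CH2:4][CH:2](C)[NH:7]C>>C[C:8]([NH2:9])=[CH2:4].C/[N:7]=[CH:2]/C` has a methyl group on C8, the carbon that also bears the double bond to N9, and N9 carries one hydrogen besides. C4 is a methylene group between C8 and C2. C2 holds a methyl group and one hydrogen, and it is bonded to N7, which carries a methyl group and H7. Comparing the two sides, the N7-H7 bond breaks and N9-H7 forms, and C2-C4 breaks as well. C2-N7 rises to a double bond, C8-C4 rises to a double bond, and C8-N9 drops to a single bond. The products are `[CH2:4]=[C:8](C)[NH2:9]`, with its methyl group still on C8, and `C/[CH:2]=[N:7]/C`, with methyl groups on C2 and N7. At the saddle point the reacting atoms H7, N7, C2, C4, C8 and N9 form a ring of six atoms.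

That saddle point and the minima on both sides were optimised at B3LYP-D3(BJ)/def2-SVP in the gas phase, and the two other levels taken up here are single points on those geometries. How high does the saddle point stand above the reactant end of the path? What separates the two ends? And how much does each figure differ from one level to the next while the geometries stay as they are?

What follows is electronic energy at B3LYP-D3(BJ)/def2-SVP in the gas phase wherever nothing else is named, with each barrier counted from the minimum at the reactant end of the path. For the step itself the calculation finds a barrier in electronic energy above the minimum at the reactant end of the path at B3LYP-D3(BJ)/def2-SVP in the gas phase that comes to 36.4 kcal/mol. The step as a whole carries a reaction energy of 10.8 kcal/mol in electronic energy between the minima at the two ends of the path at B3LYP-D3(BJ)/def2-SVP in the gas phase.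

Turning to the second level, the computed result is a barrier in electronic energy above the minimum at the reactant end of the path at B3LYP/def2-SVP//B3LYP-D3(BJ)/def2-SVP in the gas phase that comes to 38.0 kcal/mol. For the two ends of the step there is a reaction energy of 8.4 kcal/mol in electronic energy between the minima at the two ends of the path at B3LYP/def2-SVP//B3LYP-D3(BJ)/def2-SVP in the gas phase. For the dispersion term itself, at B3LYP-D3(BJ)/def2-SVP, in electronic energy, the D3(BJ) dispersion term lowers the barrier, counted from the minimum at the reactant end of the path, by 1.7 kcal/mol.

On the same saddle point and minima the third level yields a barrier in electronic energy above the minimum at the reactant end of the path at M06-2X/def2-TZVP//B3LYP-D3(BJ)/def2-SVP in the gas phase that comes to 40.7 kcal/mol. The step as a whole comes out with a reaction energy of 12.2 kcal/mol in electronic energy between the minima at the two ends of the path at M06-2X/def2-TZVP//B3LYP-D3(BJ)/def2-SVP in the gas phase. Going from B3LYP-D3(BJ)/def2-SVP to M06-2X/def2-TZVP//B3LYP-D3(BJ)/def2-SVP, in electronic energy in the gas phase, raises the barrier, counted from the minimum at the reactant end of the path, by 4.3 kcal/mol.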